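Frontier orbitals first. The step as drawn is `C[O:5][C:8]CF.CC[SiH3:2]>>CC[SiH2:2][C@H:8](CF)[O:5]C`. Partner A is `C[O:5][C:8]CF`, which bears O5 and C8, and partner B is `CC[SiH3:2]`, which bears Si2 and H2. Partner A has the HOMO of partner A at -5.7 eV at B3LYP-D3(BJ)/def2-SVP and the LUMO of partner A at -1.1 eV at B3LYP-D3(BJ)/def2-SVP. Partner B has the HOMO of partner B at -8.3 eV at B3LYP-D3(BJ)/def2-SVP and the LUMO of partner B at 1.0 eV at B3LYP-D3(BJ)/def2-SVP. Which pairing of filled and empty orbitals lies closer? Across the two partners, the gap from the HOMO of partner A to the LUMO of partner B at B3LYP-D3(BJ)/def2-SVP, 6.6 eV, is smaller than the gap from the HOMO of partner B to the LUMO of partner A at B3LYP-D3(BJ)/def2-SVP, 7.1 eV.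

As drawn, from left to right, this step is an insertion of a singlet carbene into the Si-H bond of a hydrosilane.

Now the drawn structures. C8 carries two groups: O5 with its methyl group, and a fluoromethyl group. Si2 carries an ethyl group, H2 and two further hydrogens. Two bonds form, C8-Si2 and C8-H2, and one breaks, Si2-H2. In the product C8 has four neighbours: Si2, the former H2, O5 and the fluoromethyl carbon. Open questions: how far apart are these atoms at the saddle point, how far has each bond come, and what happens with O5-C8, which is drawn single on both sides?

Geometry of the saddle point: the optimised structure has 2.41 Å for C8-Si2 and 2.02 Å for C8-H2 and 1.53 Å for Si2-H2 at the transition state. For the bond that breaks, the starting value is Si2-H2 at 1.50 Å at the reactant end of the path. The new bonds end up with C8-Si2 at 1.92 Å at the product end of the path and C8-H2 at 1.11 Å.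

By bond order is meant the Wiberg bond order in the IAO basis, by charge the IAO charge, at B3LYP-D3(BJ)/def2-SVP. Which of the two new bonds has come further? C8-Si2 is further along than C8-H2 at the transition state. In numbers, C8-Si2 has covered 30% of the way to its product bond order at the transition state, and C8-H2 has covered 14% of the way to its product bond order. For the bond that breaks, Si2-H2 has covered 17% of the way to its product bond order. Where does that put the saddle point? On average the three forming and breaking bonds stand at 20% of their change in bond order, and the saddle point is early. At that same point the computed structure has an O5-C8 bond order of 1.42 at the transition state.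

What moves along the reaction coordinate? The saddle point has a single imaginary frequency of 183i cm-1. Of the stretching of the three forming and breaking bonds in the imaginary mode, C8-H2 makes up 51%. Does the charge on C8 shift on the way there? In the calculation, C8 has -0.01 e on C8 at the reactant end of the path and 0.01 e on C8 at the transition state. And on the silicon? Si2 has 0.63 e on Si2 at the reactant end of the path and 0.67 e on Si2 at the transition state.

What does it cost to bend each partner into shape? For the energies, unless something else is named, an energy here is a free energy (harmonic, 1 atm) at ωB97M-V/def2-TZVP on geometries from B3LYP-D3(BJ)/def2-SVP in the gas phase and a barrier is counted from the complex of the two partners. On distortion, the electronic distortion energy of partner A at B3LYP-D3(BJ)/def2-SVP in the gas phase, 2.6 kcal/mol, is smaller than that of partner B, 4.5 kcal/mol. Against that stands an electronic interaction energy of -9.8 kcal/mol between the two distorted partners at the transition state at B3LYP-D3(BJ)/def2-SVP in the gas phase.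

Is there an intermediate on the way? The path runs in one stage. How high is the climb? The calculation puts it at a barrier of 6.9 kcal/mol in free energy (harmonic, 1 atm) above the complex of the two partners at ωB97M-V/def2-TZVP//B3LYP-D3(BJ)/def2-SVP in the gas phase. Where does the step end? The computed end point comes with a -61.7 kcal/mol reaction energy in free energy (harmonic, 1 atm) between the minima at the two ends of the path at ωB97M-V/def2-TZVP//B3LYP-D3(BJ)/def2-SVP in the gas phase.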